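`C[C:5]([CH:6]=[CH2:3])=[CH2:7].N#CCOC(=O)[CH:8]=[CH2:1]`

Student: How far does the barrier of this cycloaddition depend on the level at which I evaluate it?

Tutor: Start with the bonds. Two new bonds are made, C3-C8 forms and C7-C1 forms, and nothing is broken outright. Within the diene `[CH2:3]=[CH:6][C:5](=[CH2:7])C`, C3-C6 drops to a single bond, C5-C7 drops to a single bond, and C6-C5 rises to a double bond. In the acrylate `[CH2:1]=[CH:8]C(=O)OCC#N`, C8-C1 drops to a single bond. C8 is the carbon that carries the ester group, and C5 carries the methyl group. Written out with its labels, the step is `C[C:5]([CH:6]=[CH2:3])=[CH2:7].N#CCOC(=O)[CH:8]=[CH2:1]>>C[C:5]1=[CH:6][CH2:3][C@H:8](C(=O)OCC#N)[CH2:1][CH2:7]1`. At the saddle point the reacting atoms form a ring of six atoms, the diene is s-cis and the approach is endo. The product `CC1=CC[C@H](C(=O)OCC#N)CC1` is a cyclohexene.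

The saddle point and the minima on both sides were optimised at B3LYP-D3(BJ)/def2-SVP, and the other levels are single points on those geometries. Before any energy, a convention: what follows is electronic energy at B3LYP-D3(BJ)/def2-SVP in the gas phase wherever nothing else is named, with each barrier counted from the separated molecules.

What does each change of level do to the barrier? Keep the same functional and exchange the basis set: in electronic energy in the gas phase, the change from B3LYP-D3(BJ)/def2-SVP to B3LYP-D3(BJ)/6-31G(d)//B3LYP-D3(BJ)/def2-SVP moves the barrier, counted from the separated molecules, by 0.4 kcal/mol, which counts as about the same. With the triple-zeta basis set, in electronic energy in the gas phase, the change from B3LYP-D3(BJ)/def2-SVP to B3LYP-D3(BJ)/def2-TZVP//B3LYP-D3(BJ)/def2-SVP raises the barrier, counted from the separated molecules, by 4.6 kcal/mol. Now the other functionals. For one of them, in electronic energy in the gas phase, the change from B3LYP-D3(BJ)/def2-SVP to M06-2X/6-31G(d)//B3LYP-D3(BJ)/def2-SVP raises the barrier, counted from the separated molecules, by 2.8 kcal/mol. For the remaining level, in electronic energy in the gas phase, the change from B3LYP-D3(BJ)/def2-SVP to ωB97X-D/def2-TZVP//B3LYP-D3(BJ)/def2-SVP raises the barrier, counted from the separated molecules, by 8.2 kcal/mol.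

How high, then, is the barrier itself in each case? Taking the levels in the same order, on the geometries optimised at B3LYP-D3(BJ)/def2-SVP, the saddle point's and those of the minima on both sides, the barrier in electronic energy above the separated molecules in the gas phase comes to 5.9 kcal/mol at B3LYP-D3(BJ)/def2-SVP, 5.5 kcal/mol at B3LYP-D3(BJ)/6-31G(d), 10.5 kcal/mol at B3LYP-D3(BJ)/def2-TZVP, 8.7 kcal/mol at M06-2X/6-31G(d) and 14.2 kcal/mol at ωB97X-D/def2-TZVP.

And what about the energy of the whole step? At the geometry's own level the cycloaddition has a -47.4 kcal/mol reaction energy in electronic energy between the separate, relaxed molecules of the two sides at B3LYP-D3(BJ)/def2-SVP in the gas phase. The next single point yields a -46.9 kcal/mol reaction energy in electronic energy between the separate, relaxed molecules of the two sides at B3LYP-D3(BJ)/6-31G(d)//B3LYP-D3(BJ)/def2-SVP in the gas phase. After that comes a -39.1 kcal/mol reaction energy in electronic energy between the separate, relaxed molecules of the two sides at B3LYP-D3(BJ)/def2-TZVP//B3LYP-D3(BJ)/def2-SVP in the gas phase. Then the calculation finds a -52.2 kcal/mol reaction energy in electronic energy between the separate, relaxed molecules of the two sides at M06-2X/6-31G(d)//B3LYP-D3(BJ)/def2-SVP in the gas phase. The series closes with a -47.1 kcal/mol reaction energy in electronic energy between the separate, relaxed molecules of the two sides at ωB97X-D/def2-TZVP//B3LYP-D3(BJ)/def2-SVP in the gas phase.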